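What barrier and what reaction energy does each level of theory give for the step `C[S@:1](=[O:7])[C:4](C)(CC1CC1)[CH3:2]>>C[S:1][OH:7].C[C:4](CC1CC1)=[CH2:2]`, with the saddle point and the minima on both sides optimised at B3LYP-D3(BJ)/def2-SVP in the gas phase?

H2-O7 has to form, and C2-H2 and C4-S1 have to break. On the left, S1 carries a methyl group, O7 and C4, and C4 carries a methyl group, the methyl carbon C2 and a cyclopropylmethyl group. Hydrogen H2 passes from C2 to O7, S1 parts from C4, S1-O7 drops to a single bond, and C2-C4 rises to a double bond. On the right stand two molecules: one with the chain S1, O7, H2 and a methyl group on S1, and one with C2 and C4 joined by the new double bond. The three-membered carbon ring stands unchanged on both sides as drawn. As drawn, from left to right, this step is a sulfoxide syn elimination.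

Questions stay open that the drawing leaves unanswered. How high does the saddle point stand over the reactant? Where do the separate products lie relative to the reactant? How far does each of these numbers differ from one level to another?

All geometries are those of B3LYP-D3(BJ)/def2-SVP, and each other level is a single point on them. Unless the sentence names something else, read every energy as electronic energy at B3LYP-D3(BJ)/def2-SVP in the gas phase and every barrier as measured from the reactant at its lowest located minimum. The path from the reactant to the saddle point carries a barrier of 23.9 kcal/mol at B3LYP-D3(BJ)/def2-SVP in the gas phase, in electronic energy, above the reactant at its lowest located minimum. Between the two sides the calculation has a reaction energy of 14.4 kcal/mol at B3LYP-D3(BJ)/def2-SVP in the gas phase, in electronic energy, between the separate, relaxed molecules of the two sides.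

Two levels that share one basis set come next. M06-2X/def2-TZVP yields a barrier of 34.3 kcal/mol at M06-2X/def2-TZVP//B3LYP-D3(BJ)/def2-SVP in the gas phase, in electronic energy, above the reactant at its lowest located minimum. For the two sides it yields a reaction energy of 17.8 kcal/mol at M06-2X/def2-TZVP//B3LYP-D3(BJ)/def2-SVP in the gas phase, in electronic energy, between the separate, relaxed molecules of the two sides. As for the shift, from B3LYP-D3(BJ)/def2-SVP to M06-2X/def2-TZVP//B3LYP-D3(BJ)/def2-SVP the barrier, counted from the reactant at its lowest located minimum, rises by 10.4 kcal/mol; both barriers are in electronic energy in the gas phase.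

The second of this pair is ωB97M-V/def2-TZVP, which has a barrier of 35.5 kcal/mol at ωB97M-V/def2-TZVP//B3LYP-D3(BJ)/def2-SVP in the gas phase, in electronic energy, above the reactant at its lowest located minimum. Its figure for the two sides is a reaction energy of 19.3 kcal/mol at ωB97M-V/def2-TZVP//B3LYP-D3(BJ)/def2-SVP in the gas phase, in electronic energy, between the separate, relaxed molecules of the two sides. As for its shift, from B3LYP-D3(BJ)/def2-SVP to ωB97M-V/def2-TZVP//B3LYP-D3(BJ)/def2-SVP the barrier, counted from the reactant at its lowest located minimum, rises by 11.6 kcal/mol; both barriers are in electronic energy in the gas phase.

The remaining two levels have one functional and two basis sets. The computed value at ωB97X-D/6-311+G(d,p) is a barrier of 29.9 kcal/mol at ωB97X-D/6-311+G(d,p)//B3LYP-D3(BJ)/def2-SVP in the gas phase, in electronic energy, above the reactant at its lowest located minimum. Across the two sides stands a reaction energy of 12.1 kcal/mol at ωB97X-D/6-311+G(d,p)//B3LYP-D3(BJ)/def2-SVP in the gas phase, in electronic energy, between the separate, relaxed molecules of the two sides. For this level, from B3LYP-D3(BJ)/def2-SVP to ωB97X-D/6-311+G(d,p)//B3LYP-D3(BJ)/def2-SVP the barrier, counted from the reactant at its lowest located minimum, rises by 6.0 kcal/mol; both barriers are in electronic energy in the gas phase.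

With the other basis set, at ωB97X-D/def2-TZVP, the saddle point carries a barrier of 34.3 kcal/mol at ωB97X-D/def2-TZVP//B3LYP-D3(BJ)/def2-SVP in the gas phase, in electronic energy, above the reactant at its lowest located minimum. The two sides are then separated by a reaction energy of 18.8 kcal/mol at ωB97X-D/def2-TZVP//B3LYP-D3(BJ)/def2-SVP in the gas phase, in electronic energy, between the separate, relaxed molecules of the two sides. For this last level, from B3LYP-D3(BJ)/def2-SVP to ωB97X-D/def2-TZVP//B3LYP-D3(BJ)/def2-SVP the barrier, counted from the reactant at its lowest located minimum, rises by 10.4 kcal/mol; both barriers are in electronic energy in the gas phase.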